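`N[C:7](N)=[C:2]1C[C:6]1(N)[NH2:8]`

A: Start with the groups. C7 carries two amino groups and is double-bonded to C2, a carbon of a three-membered ring. Beside C2 in that ring stands C6, which carries two amino groups as well. One of those is N8, and the third ring atom is a plain methylene carbon.

B: And the reaction as drawn?

A: Written with its labels, the step is `N[C:7](N)=[C:2]1C[C:6]1(N)[NH2:8]>>N[C:7](N)([C:2]1=[C:6](N)C1)[NH2:8]`.

B: So which bonds are involved?

A: N8 leaves C6 and lands on C7. C7-N8 forms and C6-N8 breaks. C2-C7 drops to a single bond, and C6-C2 rises to a double bond. C7 then bears three amino groups, C6 bears one, and the ring keeps its three atoms with the double bond inside it.

B: A nitrogen travelling across three carbons. What does a forecaster make of that from the structures alone?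

A: The forecaster reasoned that a concerted shift across three carbons would suit a closed-shell transition state poorly. It expected a strongly polarised path. C6-N8 should loosen first, and N8 should reach C7 only once that carbon had become electron-poor. The forecaster pictured N8 leaving with its lone pair as an amide-like end.

B: What in the drawing would push the path that way?

A: The forecaster argued that the second amino group on C6 would stabilise positive charge there as the bond to N8 stretched. It reasoned that the C2-C7 double bond and the two amino groups on C7 would spread that charge onto C7. So breaking at C6 should run ahead of bonding at C7. The transition state should look like a tight ion pair, and the new bond should form past the barrier. That would make the path run in two stages through a single saddle.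

B: And the height and place of the top?

A: The forecaster judged the step to be uphill and concluded that the transition state would be late. It reasoned that the bond at C6 would be strong and that separating charge would be costly, and it guessed a figure for the barrier on those grounds.

B: Then follow the molecule. What is there to look at on the way up?

A: The two distances from N8, one to C7 and one to C6. By bond order is meant the Wiberg bond order in the IAO basis. Barriers are counted from the minimum at the reactant end of the path; unless something else is named they are given in electronic energy, in the gas phase, at B3LYP-D3(BJ)/def2-SVP. 27% into the stretch of the path in which the bonds change, the electronic energy at B3LYP-D3(BJ)/def2-SVP in the gas phase stands at 53.9 kcal/mol above the minimum at the reactant end of the path; C7-N8 is 1.87 Å long (bond order 0.40), C6-N8 is 1.54 Å long (0.87).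

B: Where along the way lies the top, and what do the reacting atoms form there?

A: C6, C2, C7 and N8 form a ring of four atoms at the transition state. The transition state comes at 59% of the stretch of the path in which the bonds change.

B: How high is it?

A: The calculation gives a 64.0 kcal/mol barrier in electronic energy above the minimum at the reactant end of the path at B3LYP-D3(BJ)/def2-SVP in the gas phase. Beside it stands a 61.2 kcal/mol barrier in electronic energy above the minimum at the reactant end of the path at ωB97M-V/def2-TZVP//B3LYP-D3(BJ)/def2-SVP in the gas phase. The blind forecast of 38.0 kcal/mol for the barrier in electronic energy above the minimum at the reactant end of the path at B3LYP-D3(BJ)/def2-SVP in the gas phase came out 26.0 kcal/mol too low.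

B: How far have the bond changes come by then?

A: The blind forecast that the transition state would be late holds: judged by how far the bond changes have come, the transition state is late.

B: Now the two bonds at N8. Which of them moves sooner?

A: The forecast that C6-N8 would change before C7-N8 along the path does not hold: along the path C7-N8 changes before C6-N8. C7-N8 is half changed at 32% of the stretch of the path in which the bonds change, and C6-N8 is half changed at 59% of that stretch. At the transition state, C7-N8 is further along than C6-N8.

B: And the path as a whole?

A: The blind forecast that the path would run in two stages does not hold: along the path the bonds change in one stage.

B: Past the top, where do the two distances from N8 stand?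

A: 99% into the stretch of the path in which the bonds change, the electronic energy at B3LYP-D3(BJ)/def2-SVP in the gas phase stands at 43.3 kcal/mol above the minimum at the reactant end of the path; C7-N8 is 1.53 Å long (bond order 0.91), C6-N8 is 2.38 Å long (0.04). At 99% of that stretch the path is not yet at its end: the energy there lies 30.1 kcal/mol above the minimum at the product end of the path. For the step as a whole the calculation gives a reaction energy of 13.2 kcal/mol in electronic energy between the minima at the two ends of the path at B3LYP-D3(BJ)/def2-SVP in the gas phase.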